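The bonds to be made and broken can be read from the reaction as drawn, `O=[S:1]1(=O)[CH2:7][CH:8]=[C:3](c2cccc(C(F)(F)F)c2)[CH2:2]1>>O=[S:1]=O.FC(F)(F)c1cccc([C:3]([CH:8]=[CH2:7])=[CH2:2])c1`. C7-S1 and C2-S1 break, and both of them end at S1. C7-C8 rises to a double bond, C3-C2 rises to a double bond, and C8-C3 drops to a single bond. The starting ring has five members, among them the sulfur atom with its two oxygens. The benzene ring that carries the trifluoromethyl group stands on C3. The four carbons C7, C8, C3 and C2 end up as the diene, and S1 leaves with its two oxygens. The step drawn here, read from left to right, is a cheletropic loss of sulfur dioxide from a 3-sulfolene to a diene.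

How high is the saddle point between these two ends? Is that height a single number, or does it depend on the kind of energy quoted? How far does each kind of energy stand from the next? The level is ωB97M-V/def2-TZVP//B3LYP-D3(BJ)/def2-SVP in the gas phase and the energies are given in electronic energy, unless something else is named; a barrier is counted from the reactant at its lowest located minimum. For the saddle point of this step, the calculation gives a 33.5 kcal/mol barrier in electronic energy above the reactant at its lowest located minimum at ωB97M-V/def2-TZVP//B3LYP-D3(BJ)/def2-SVP in the gas phase.

The other kinds of energy start from this value. The zero-point term brings a 31.5 kcal/mol barrier in electronic energy with zero-point energy above the reactant at its lowest located minimum at ωB97M-V/def2-TZVP//B3LYP-D3(BJ)/def2-SVP in the gas phase. Going from electronic energy to electronic energy with zero-point energy at B3LYP-D3(BJ)/def2-SVP in the gas phase lowers the barrier, counted from the reactant at its lowest located minimum, by 2.0 kcal/mol. The step then has a 31.8 kcal/mol barrier in enthalpy above the reactant at its lowest located minimum at ωB97M-V/def2-TZVP//B3LYP-D3(BJ)/def2-SVP in the gas phase. Going from electronic energy to enthalpy at B3LYP-D3(BJ)/def2-SVP in the gas phase lowers the barrier, counted from the reactant at its lowest located minimum, by 1.7 kcal/mol.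

The next kind is the height that rate theory places in the exponent of the rate constant, the difference between the saddle point and the reactant at a given temperature. The harmonic treatment comes out at a 31.1 kcal/mol barrier in free energy (harmonic, 1 atm) above the reactant at its lowest located minimum at ωB97M-V/def2-TZVP//B3LYP-D3(BJ)/def2-SVP in the gas phase. Going from electronic energy to free energy (harmonic, 1 atm) at B3LYP-D3(BJ)/def2-SVP in the gas phase lowers the barrier, counted from the reactant at its lowest located minimum, by 2.4 kcal/mol. The treatment of the low modes is the next thing to vary, and the climb now comes out as a 31.1 kcal/mol barrier in free energy (low modes after Grimme, 1 atm) above the reactant at its lowest located minimum at ωB97M-V/def2-TZVP//B3LYP-D3(BJ)/def2-SVP in the gas phase. The standard state is the last thing to vary. The harmonic treatment then stands at a 31.1 kcal/mol barrier in free energy (harmonic, 1 M) above the reactant at its lowest located minimum at ωB97M-V/def2-TZVP//B3LYP-D3(BJ)/def2-SVP in the gas phase. With the low modes after Grimme, the computed value is a 31.1 kcal/mol barrier in free energy (low modes after Grimme, 1 M) above the reactant at its lowest located minimum at ωB97M-V/def2-TZVP//B3LYP-D3(BJ)/def2-SVP in the gas phase.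

Where does the step lead? The path has a 14.4 kcal/mol reaction energy in electronic energy between the minima at the two ends of the path at ωB97M-V/def2-TZVP//B3LYP-D3(BJ)/def2-SVP in the gas phase. It also has a 1.9 kcal/mol reaction energy in electronic energy between the minima at the two ends of the path at B3LYP-D3(BJ)/def2-SVP in the gas phase.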